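Which groups sit on the reacting atoms as drawn? The reaction is `[CH3:5][OH:8].C/[N:3]=[CH:9]/CC1OCCO1>>[CH2:5]=[O:8].C[NH:3][CH2:9]CC1OCCO1`. On the left stand methanol, `CO`, and an imine, `C/N=C/CC1OCCO1`, whose nitrogen carries a methyl group and whose imine carbon carries a methylene group.

As drawn, from left to right, this step is an uncatalysed transfer of two hydrogens from an alcohol to an imine.

What does methanol bring to the step? Its one carbon, C5, bears three hydrogens and O8, and one of these three hydrogens is H5. O8 bears C5 and H8, the hydroxyl hydrogen. The other two hydrogens on C5 stay where they are.

What stands at the reacting atoms of the imine? N3 and C9 are joined by a double bond. N3 bears the methyl group beside that bond. C9 bears one hydrogen and the methylene group. That methylene group links C9 to a carbon of a five-membered ring. This ring carbon stands between the ring's two oxygens, and two further methylene carbons complete the ring. None of the ring's bonds changes in this step.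

Which bonds to hydrogen change? H5-C5 breaks and H5-C9 forms, and the hydrogen from carbon ends on the imine carbon. O8-H8 breaks and H8-N3 forms, and the hydroxyl hydrogen ends on the imine nitrogen. Two bonds form and two break, all four of them bonds to hydrogen.

What happens between the heavier atoms? C5-O8 rises to a double bond, and C9-N3 drops to a single bond.

What is new on the right? `[CH2:5]=[O:8]` is formaldehyde, with its carbon-oxygen double bond. `C[NH:3][CH2:9]CC1OCCO1` is a secondary amine, in which N3 now bears the former H8 and C9 now bears the former H5 as a second hydrogen.

Counted from the separated molecules; in this class two molecules meet at the saddle point; all at B3LYP-D3(BJ)/def2-SVP, geometries and harmonic frequencies too, as ideal gases at 298.15 K and 1 atm each.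

A Gibbs free energy of activation adds to the electronic barrier the changes in zero-point energy, thermal enthalpy and, times minus the temperature, entropy.

A correction of +10.5 kcal/mol leads from 18.8 kcal/mol in electronic energy to 29.3 kcal/mol in free energy.

Two molecules become one unit at the saddle point, so free motion turns into vibration: the entropy term alone comes to +12.8 kcal/mol.

Over 76 counted reactions of the class: a median of +10.6 kcal/mol, +10.0 kcal/mol to +12.3 kcal/mol for four in five; here it lies inside that range.

What to try on a further reaction of the class: add 10.6 kcal/mol, allow a margin of 1.7 kcal/mol; at least four cases in five stayed inside that.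

This reaction's own sum, 29.4 kcal/mol, misses the computed 29.3 kcal/mol by 0.1 kcal/mol: inside the margin.

How often such an estimate holds was counted on some computed cases of the class; for further cases it may hold less often.

B3LYP-D3(BJ)/def2-SVP puts this step's electronic barrier too low: on the same geometries ωB97M-V/def2-TZVP gives 29.3 kcal/mol.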